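Let us put the step on the board: `C(Oc1[c:2]c(cc(c1O[C@H]1[C@@H]([C@H]([C@H](O)[C@H](O1)COC(c1cc(O)c(O)c(c1)O)=O)O)O)O)O)[CH:6]=[CH2:1]>>[C@H]1([C@H]([C@H](O)[C@@H](COC(c2cc(O)c(c(O)c2)O)=O)O[C@H]1Oc1c(cc([c:2]2c1OC[C@H:6]2[CH2:1])O)O)O)O`. We have one bond to make, C6-C2, between the aryl carbon that carries the radical and the inner alkene carbon of the allyl group. No bond has to break outright. C1-C6 drops to a single bond, and in the product we write the unpaired electron on C1, a methylene carbon. In kind, the step is an attack of an aryl radical on an allyl group that makes a five-membered ring.

Now we look at the neighbours. In the benzene ring, C2 lies between a carbon bearing a hydroxy group and a carbon bearing the allyl ether oxygen. A methylene group joins that oxygen to C6, so the tether and the ring carbon close the new ring onto C2. The next ring carbon along carries the sugar through an oxygen, and the sugar carries an ester group.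

So we have questions for the board. How far apart are C6 and C2 in the transition state? How much has the alkene bond changed there? What does it cost to reach that structure, and where does the step finish?

We begin with the reactant, which has a C1-C6 length of 1.32 Å in the path's first minimum. The saddle point shows a C6-C2 separation of 2.34 Å at the saddle point, alongside C1-C6 measuring 1.34 Å at the saddle. In the product we read C6-C2 measuring 1.52 Å at the product end of the path, alongside C1-C6 measuring 1.48 Å at the end of the path.

We turn to the energies, and here gas-phase electronic energy is meant, measured from the reactant-side minimum. The origin of the structures and energies is a neural network potential, OrbMol v2. How high is the climb for this ring closure? The calculation returns a 2.1 kcal/mol barrier. And where does the step finish? For the whole step we write down a -36.2 kcal/mol reaction energy, from the first minimum to the last. The path was traced from one starting conformer. The potential was trained to match ωB97M-V in def2-TZVPD.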